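In `C/[CH:1]=[N+:9](/C)[O-:3]` the carbon end C1 carries a methyl group and one hydrogen, the middle atom N9 carries a second methyl group and the formal positive charge, and the oxygen O3 carries the formal negative charge. In `CC[C:2](C)=[CH2:4]` the two ends of the double bond are unlike: C2 bears a methyl and an ethyl group, while C4 is a bare methylene end. The two ends of the dipole, C1 and O3, can meet these alkene ends in two ways. In the first connection, drawn as `C/[CH:1]=[N+:9](/C)[O-:3].CC[C:2](C)=[CH2:4]>>CC[C@@:2]1(C)[C@H:1](C)[N:9](C)[O:3][CH2:4]1`, C1-C2 and O3-C4 form, and the substituted carbon becomes bonded to carbon. In the second, drawn as `C/[CH:1]=[N+:9](/C)[O-:3].CC[C:2](C)=[CH2:4]>>CC[C@@:2]1(C)[O:3][N:9](C)[C@@H:1](C)[CH2:4]1`, C1-C4 and O3-C2 form, and the substituted carbon becomes bonded to oxygen. Either way two new bonds close a ring of five atoms, C1-N9 drops to a single bond, and the double bond between C2 and C4 drops to a single bond. Each connection comes in an exo and an endo form, named for the methyl group on C2. This gives four paths and four products: `CC[C@]1(C)CON(C)[C@H]1C` on the exo substituted carbon at carbon path, `CC[C@]1(C)CON(C)[C@@H]1C` on the endo substituted carbon at carbon path, `CC[C@]1(C)C[C@H](C)N(C)O1` on the endo substituted carbon at oxygen path and `CC[C@@]1(C)C[C@H](C)N(C)O1` on the exo substituted carbon at oxygen path.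

The forecaster reasoned that O3 should be the nucleophilic end of the dipole and C1 the electrophilic end. The forecaster expected that the alkyl groups on C2 would push electron density toward C4 and that C2 would best carry developing positive character. The forecaster reasoned that O3 should pair with C2 and C1 with C4. The forecaster thought that a new carbon-carbon bond between the methyl-bearing C1 and the disubstituted C2 would cost more than a carbon-oxygen bond at C2. Both paths with the substituted carbon at oxygen were expected to lie below both paths with the substituted carbon at carbon. The forecaster judged that the exo form should lie below the endo form on each connection. It reasoned that the exo form would keep the ethyl group away from the methyl groups on N9 and C1, which is mistaken for N9: with the C2 methyl exo, the ethyl group lies on the side of N9 and its methyl.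

Unless the sentence names something else, read every energy as electronic energy at ωB97M-V/def2-TZVP on geometries from B3LYP-D3(BJ)/def2-SVP in the gas phase and every barrier as measured from the separated molecules. On the order of the four paths, the blind forecast that the barriers would rise in the order the exo substituted carbon at oxygen path, the endo substituted carbon at oxygen path, the exo substituted carbon at carbon path and the endo substituted carbon at carbon path holds as far as the calculation tells them apart: in rising order of the barrier in electronic energy above the separated molecules at ωB97M-V/def2-TZVP//B3LYP-D3(BJ)/def2-SVP in the gas phase: the exo substituted carbon at oxygen path, 16.1 kcal/mol, and the endo substituted carbon at oxygen path, 16.2 kcal/mol, about the same; the endo substituted carbon at carbon path, 22.4 kcal/mol, and the exo substituted carbon at carbon path, 22.4 kcal/mol, about the same.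

Each of the four transition states holds the reacting atoms in a ring of five atoms. Bond orders are Wiberg bond orders in the IAO basis and charges are IAO charges, at B3LYP-D3(BJ)/def2-SVP. On the first connection, the optimised structures have C1-C2 at 2.20 Å and O3-C4 at 2.07 Å at the transition state of the exo substituted carbon at carbon path, and C1-C2 at 2.20 Å and O3-C4 at 2.07 Å at the transition state of the endo substituted carbon at carbon path. At the transition state of the exo substituted carbon at carbon path, C1-C2 and O3-C4 are about equally far along. Two statements place these saddle points on their paths: the transition state of the exo substituted carbon at carbon path is central, and the transition state of the endo substituted carbon at carbon path is central. The second connection brings other bonds into play, with C1-C4 at 2.18 Å and O3-C2 at 2.17 Å at the transition state of the endo substituted carbon at oxygen path, and C1-C4 at 2.17 Å and O3-C2 at 2.18 Å at the transition state of the exo substituted carbon at oxygen path. Here the transition state of the endo substituted carbon at oxygen path is early, and the transition state of the exo substituted carbon at oxygen path is early.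

Now the barriers, pair by pair. Within the second connection, the barrier in electronic energy above the separated molecules at ωB97M-V/def2-TZVP//B3LYP-D3(BJ)/def2-SVP in the gas phase of the exo substituted carbon at oxygen path and that of the endo substituted carbon at oxygen path lie 0.1 kcal/mol apart, which counts as about the same. Accordingly, the exo substituted carbon at oxygen path and the endo substituted carbon at oxygen path lie too close to name a winner. Across the two connections, the barrier in electronic energy above the separated molecules at ωB97M-V/def2-TZVP//B3LYP-D3(BJ)/def2-SVP in the gas phase of the exo substituted carbon at oxygen path lies 6.3 kcal/mol below that of the exo substituted carbon at carbon path. Likewise, the barrier in electronic energy above the separated molecules at ωB97M-V/def2-TZVP//B3LYP-D3(BJ)/def2-SVP in the gas phase of the exo substituted carbon at oxygen path lies 6.3 kcal/mol below that of the endo substituted carbon at carbon path. The series as a whole spans a range of 6.3 kcal/mol between the lowest and the highest value of the barrier in electronic energy above the separated molecules at ωB97M-V/def2-TZVP//B3LYP-D3(BJ)/def2-SVP in the gas phase in the series. The level of the geometries offers a second figure for the first connection, a 16.2 kcal/mol barrier in electronic energy above the separated molecules at B3LYP-D3(BJ)/def2-SVP in the gas phase on the exo substituted carbon at carbon path. For the second connection it offers a 10.1 kcal/mol barrier in electronic energy above the separated molecules at B3LYP-D3(BJ)/def2-SVP in the gas phase on the exo substituted carbon at oxygen path.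

Charge at the transition states comes next, starting with O3, the atom drawn with the formal negative charge. In rising order of the charge on O3 at the transition state: the endo substituted carbon at oxygen path, -0.47 e, and the exo substituted carbon at oxygen path, -0.47 e, about the same; the endo substituted carbon at carbon path, -0.43 e, and the exo substituted carbon at carbon path, -0.43 e, about the same. The alkene ends can be read the same way, with a charge of -0.34 e on C4 at the transition state of the exo substituted carbon at oxygen path and a charge of 0.09 e on C2. The first connection has a charge of -0.22 e on C4 at the transition state of the exo substituted carbon at carbon path and a charge of -0.03 e on C2. Does the charge on O3 at the transition state go along with the barrier?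

Among the four paths, in every pair that differs in both, the lower barrier in electronic energy above the separated molecules at ωB97M-V/def2-TZVP//B3LYP-D3(BJ)/def2-SVP in the gas phase goes with the more negative charge on O3 at the transition state.

Now the reaction energies. In rising order of the reaction energy in electronic energy between the separate, relaxed molecules of the two sides at ωB97M-V/def2-TZVP//B3LYP-D3(BJ)/def2-SVP in the gas phase: the endo substituted carbon at oxygen path, -35.2 kcal/mol, and the exo substituted carbon at oxygen path, -35.2 kcal/mol, about the same; the exo substituted carbon at carbon path, -28.2 kcal/mol, and the endo substituted carbon at carbon path, -27.4 kcal/mol, about the same. Does the reaction energy go along with the barrier here?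

Among the four paths, in every pair that differs in both, the lower barrier in electronic energy above the separated molecules at ωB97M-V/def2-TZVP//B3LYP-D3(BJ)/def2-SVP in the gas phase goes with the lower reaction energy between the separate, relaxed molecules of the two sides.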